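Seeing `CC[n:4]1[n:9][c:3](CC(C)C)[o:8][c:1]1=O>>CC[N-:4][N+:9]#[C:3]CC(C)C.O=[C:1]=[O:8]`, the forecaster thought of a five-membered ring giving up carbon dioxide and leaving a high-energy dipole behind.

Reading the drawing for myself: the ring atoms are C1, N4, N9, C3 and O8. The ethyl group sits on N4, the isobutyl group sits on C3, and C1 carries the carbonyl oxygen. Two ring bonds break, C3-O8 and N4-C1. C1 and O8 leave as carbon dioxide, and C1-O8 rises to a double bond. What stays behind is an open chain through N4, N9 and C3, drawn with a negative charge on N4, a positive charge on N9 and a triple bond from N9 to C3. As drawn, from left to right, this step is a loss of carbon dioxide from a 1,3,4-oxadiazol-2(3H)-one to a nitrile imine.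

Back to the forecaster's reasoning, since I want it down before any numbers. The forecaster judged that trading a fully bonded heterocycle for a high-energy dipole and a very stable small molecule would be strongly uphill. It reasoned that neither the ethyl group nor the isobutyl group should be a strong push or pull. The barrier should therefore resemble that of the unsubstituted parent ring. The forecaster argued that the reverse addition of the dipole onto carbon dioxide would be facile, so the saddle point should lie well toward the products. That made a late transition state the expected outcome.

On the two breaking bonds, the forecaster judged that C3-O8 would be the weaker one, an enol-ether-type bond whose oxygen would already be joining carbon dioxide. It reasoned that C3-N9 would gain triple-bond character during the stretch, so C3-O8 should be broken further at the transition state. The forecaster expected the amide-like N4-C1 bond to stretch and stay partly bonded.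

Now the calculation. Ground rules for every energy below: unless something else is named, an energy here is an electronic energy at ωB97M-V/def2-TZVP on geometries from B3LYP-D3(BJ)/def2-SVP in the gas phase and a barrier is counted from the reactant at its lowest located minimum.

What does the whole step cost? The two ends of the step are separated by a reaction energy of 54.3 kcal/mol in electronic energy between the separate, relaxed molecules of the two sides at ωB97M-V/def2-TZVP//B3LYP-D3(BJ)/def2-SVP in the gas phase.

And how high is the climb to the saddle point? With the saddle point and the minima on both sides kept as optimised at B3LYP-D3(BJ)/def2-SVP, the barrier in electronic energy above the reactant at its lowest located minimum in the gas phase comes to 53.3 kcal/mol at B3LYP-D3(BJ)/def2-SVP, 54.3 kcal/mol at B3LYP/6-31G(d), 57.3 kcal/mol at M06-2X/def2-TZVP, 59.1 kcal/mol at PBE0-D3(BJ)/def2-SVP and 58.8 kcal/mol at ωB97M-V/def2-TZVP. The blind forecast of 39.0 kcal/mol for the barrier in electronic energy above the reactant at its lowest located minimum at ωB97M-V/def2-TZVP//B3LYP-D3(BJ)/def2-SVP in the gas phase lies 19.8 kcal/mol under the calculated value.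

Next, the geometry of the ring as it opens. On the oxygen side, the path runs from a C3-O8 distance of 1.36 Å at the reactant end of the path to a C3-O8 distance of 2.52 Å at the transition state. The forecast of 2.05 Å for C3-O8 is 0.47 Å shorter than the calculated value.

On the nitrogen side, the path runs from an N4-C1 distance of 1.37 Å at the reactant end of the path to an N4-C1 distance of 1.65 Å at the transition state. The forecast of 1.85 Å for N4-C1 is 0.20 Å longer than the calculated value.

Lengths alone leave the electrons out, so bond orders and charges come next. The bond orders are of Wiberg's kind, in the IAO basis and the charges are IAO charges, at B3LYP-D3(BJ)/def2-SVP.

For the charges, I compare each atom at both ends of that stretch of path. The oxygen that leaves the ring goes with O8 with a charge of -0.31 e at the reactant end of the path and O8 with a charge of -0.54 e at the transition state. The ring carbon that stays in the chain goes with C3 with a charge of 0.31 e at the reactant end of the path and C3 with a charge of 0.21 e at the transition state.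

Then the bonds at the saddle point itself. The bond order of N4-C1 at the transition state, 0.63, is larger than that of C3-O8, 0.10. The other ring bonds stand at a C3-N9 bond order of 2.27 at the transition state, a C1-O8 bond order of 1.58 and an N9-N4 bond order of 1.25.

What about the sequence of events? Along the path N4-C1 lags behind C3-O8. Along the path the bonds change in one stage, with a synchronicity of 0.68 at the transition state.

How far along is each breaking bond? C3-O8 has covered 91% of the way to its product bond order at the transition state, and N4-C1 has covered 47% of the way to its product bond order. The two breaking bonds have made 69% of their change in bond order on average. The blind forecast that the transition state would be late holds: the saddle point is late.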